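A: From `CC[C:1]#[N+:7][CH-:5][C:6](C)=[C:3](C)[CH3:2]>>CC/[CH:1]=[N:7]/[CH:5]=[C:6](/C)[C:3](C)=[CH2:2]`, the bonds to settle are H2-C1, which forms, and H2-C2, which breaks.

B: Where does H2 start, and where does it land?

A: It starts on C2, a methyl carbon attached to C3. It lands on C1, which is triply bonded to N7 and carries an ethyl group. The chain from C2 through C3, C6, C5 and N7 to C1 holds six atoms. As drawn, from left to right, this step is a [1,6] shift of hydrogen from a methyl group, cis to the dipole on the far carbon of the vinyl group, to the nitrile carbon of a C-vinyl nitrile ylide, giving a 2-azatriene.

B: What has to happen along that chain?

A: As drawn, C2-C3 rises to a double bond, C3-C6 drops to a single bond, C6-C5 rises to a double bond and C1-N7 drops from a triple to a double bond. The plus charge on N7 and the minus charge on C5 are gone in the product. C3 and C6 each carry a methyl group.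

B: That leaves several questions open. Does the hydrogen move while the chain reorganises, or in a separate stage? And how long are the two bonds to H2 at the saddle point?

A: The optimised saddle point has lengths of 1.45 Å for H2-C1 and 1.29 Å for H2-C2 at the transition state. The two ends of the path have H2-C2 at 1.11 Å at the reactant end of the path and H2-C1 at 1.11 Å at the product end of the path.

B: How far has each bond come in electronic terms?

A: By bond order is meant the Wiberg bond order in the IAO basis, by charge the IAO charge, at B3LYP-D3(BJ)/def2-SVP. The transition state has an H2-C1 bond order of 0.38 at the transition state and an H2-C2 bond order of 0.55. H2-C1 has covered 40% of the way to its product bond order, and H2-C2 has covered 42% of the way to its product bond order.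

B: Which of the two has come further?

A: At the transition state, H2-C2 and H2-C1 are about equally far along.

B: Where does the saddle point lie, and what about the chain?

A: The saddle point is central, and along the path the bonds change in one stage. Along the chain the calculation finds a C2-C3 bond order of 1.25 at the transition state, a C6-C5 bond order of 1.29 and a C3-C6 bond order of 1.48. Beside them stands an N7-C5 bond order of 1.41.

B: Does H2 carry charge with it as it crosses?

A: H2 has 0.13 e on H2 at the reactant end of the path and 0.12 e on H2 at the transition state.

B: How high is the climb, and where does the step end?

A: What follows is electronic energy at PBE0-D3(BJ)/def2-SVP on geometries from B3LYP-D3(BJ)/def2-SVP in the gas phase, with each barrier counted from the reactant at its lowest located minimum, wherever nothing else is named. The calculation gives a barrier of 10.7 kcal/mol at PBE0-D3(BJ)/def2-SVP//B3LYP-D3(BJ)/def2-SVP in the gas phase, in electronic energy, above the reactant at its lowest located minimum. The step ends with a -23.7 kcal/mol reaction energy at PBE0-D3(BJ)/def2-SVP//B3LYP-D3(BJ)/def2-SVP in the gas phase, in electronic energy, between the reactant and the product, each at its lowest located minimum.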